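Let us put the step on the board and take our time with it: `[C:6]1(C[C@@H](O)[C@@H]([CH:8]=[CH:4]1)OCc1ccc(cc1)[N+]([O-])=O)O.[CH:3](C(=O)OC)=[CH2:2]>>c1cc([N+]([O-])=O)ccc1CO[C@H]1[C@H](O)C[C@@:6]([CH2:2][CH:3]C(OC)=O)([CH:4]=[CH:8]1)O`. The forecaster thought first of the ring carbon C6 as the seat of the unpaired electron. It reasoned that a hydroxy group on C6 and the neighbouring double bond between C4 and C8 made this a tertiary radical delocalised over the allyl unit. As drawn, the step is an attack of a carbon radical on an alkene with an acceptor group. As drawn, C6-C2 is the one new bond, and C2-C3 drops to a single bond.

We stay with the forecaster's thinking for a while. It expected attack at the unsubstituted end of the methyl acrylate, and it reasoned that the spin would move next to the ester group. The forecaster argued that the hydroxy lone pair would make the radical electron-rich, so the electron-poor alkene should meet it with some polar character and a lowered barrier. Against this, the radical should lose its allyl delocalisation. The forecaster assumed that a fully substituted centre would have to pyramidalise as well. It judged the addition only moderately exothermic, and it expected a stabilised radical to add noticeably more slowly than a simple alkyl one. The forecaster expected the bound partners to gain from attraction in the gas phase, and it reasoned that some of this attraction would be lost at the saddle point. So the barrier should count somewhat above what separated partners would give. The forecaster pictured a transition state somewhat less early than for a reactive alkyl radical, though reactant-like, with a long forming bond between C6 and C2.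

Now we leave the forecast and turn to the calculation. A neural network potential named OrbMol v2 produced the geometries and energies. The zero is the two partners' complex, in gas-phase electronic energy.

How high is the climb? The calculation arrives at a barrier that comes to 15.2 kcal/mol. The blind guess of 11.0 kcal/mol for the barrier lies 4.2 kcal/mol under the calculated value. The step as a whole comes with a -5.5 kcal/mol reaction energy from the first minimum to the last. A single conformer and arrangement of the partners was followed, and a lower one is not ruled out.

What do the bonds look like in the three pictures? In the acrylate unit we read C2-C3 measuring 1.33 Å at the start of the path, C2-C3 measuring 1.37 Å in the transition structure and C2-C3 measuring 1.48 Å at the product end. Moving to the ring, we have a C4-C6 length of 1.38 Å in the path's first minimum, C4-C6 measuring 1.45 Å in the transition state and C4-C6 measuring 1.51 Å at the product end of the path. Its neighbour in the ring shows C8-C4 of length 1.38 Å at the start of the path, C8-C4 measuring 1.34 Å at the saddle point and C8-C4 measuring 1.32 Å at the end of the path.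

That leaves the new bond on our board. The product carries a C6-C2 length of 1.55 Å at the product end of the path. The saddle point has C6-C2 at 2.14 Å in the transition structure, and the guess of 2.24 Å for C6-C2 is 0.10 Å longer than the calculated value. The potential mimics ωB97M-V in def2-TZVPD.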